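Note to self on one ring opening, kept for later. What the forecaster could see: the drawn structures, the bonds that change, the level, the medium and what was being asked. What it could not see: any number from the calculation. Start where it started, with the drawing: `CC(C)[C:3]1=[CH:8][C:7](=O)[C@@H:1]1C#N>>CC(C)/[C:3]([CH:8]=[C:7]=O)=[CH:1]/C#N`.

Reading the left side: the four-membered ring is C1, C3, C8 and C7. C7 carries the carbonyl oxygen, C1 carries the cyano group and one hydrogen, and C3 carries the isopropyl group. C3 and C8 share the ring double bond. On the right side the ring is gone. C7 sits between C8 and the oxygen as the middle carbon of the ketene, and C3 is joined to C1 by a double bond. Bookkeeping from the drawing: C7-C1 breaks, C7-C8 rises to a double bond, C3-C1 rises to a double bond, and C8-C3 drops to a single bond. One bond is lost outright and none forms.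

As drawn, from left to right, this step is an electrocyclic ring opening of a cyclobutenone to a vinylketene.

The forecaster reasoned that the carbonyl on C7 would make this opening easier than that of a plain cyclobutene. It thought that the carbonyl oxygen would take up the developing electron density as C7-C1 lengthened. The forecaster argued that the product ketene would be a stabilised cumulene. It reasoned that the cyano group on C1 could delocalise partial radical or charge character at the transition state. The loss of the four-membered ring was thought to help from the very start. The forecaster assumed that entropy would add little to a rigid unimolecular step. The forecaster concluded that the barrier should lie somewhat below that of a bare cyclobutene opening. The forecaster pictured C7-C1 at the transition state as stretched partway between the reactant bond and the separated carbons. It expected the twist of the opening to be about midway there. The forecaster concluded that the transition state would be central.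

Now to the calculation. Energies are given in free energy (low modes after Grimme, 1 atm) at ωB97M-V/def2-TZVP//B3LYP-D3(BJ)/def2-SVP in the gas phase, unless something else is named, and a barrier is counted from the minimum at the reactant end of the path. The saddle point on this path has a single imaginary frequency of 490i cm-1, and the path has a single stage.

For the climb out of `CC(C)C1=CC(=O)[C@@H]1C#N`, the calculation has a barrier of 24.1 kcal/mol in free energy (low modes after Grimme, 1 atm) above the minimum at the reactant end of the path at ωB97M-V/def2-TZVP//B3LYP-D3(BJ)/def2-SVP in the gas phase. The blind forecast of 27.0 kcal/mol for the barrier in free energy (low modes after Grimme, 1 atm) above the minimum at the reactant end of the path at ωB97M-V/def2-TZVP//B3LYP-D3(BJ)/def2-SVP in the gas phase lies 2.9 kcal/mol over the calculated value. The step through to `CC(C)/C(C=C=O)=C/C#N` has a reaction energy in free energy (low modes after Grimme, 1 atm) between the minima at the two ends of the path at ωB97M-V/def2-TZVP//B3LYP-D3(BJ)/def2-SVP in the gas phase that comes to -5.2 kcal/mol.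

Next the geometry of the breaking bond. The optimised structures have a C7-C1 distance of 1.60 Å at the reactant end of the path and a C7-C1 distance of 2.17 Å at the transition state. The forecast of 2.12 Å for C7-C1 is 0.05 Å shorter than the calculated value and counts as a hit.

Bond orders are Wiberg bond orders in the IAO basis and charges are IAO charges, at B3LYP-D3(BJ)/def2-SVP. At C7 the charges are 0.39 e on C7 at the reactant end of the path and 0.44 e on C7 at the transition state. At C1 they are -0.21 e on C1 at the reactant end of the path and -0.30 e on C1 at the transition state.

Now the bond orders. The saddle point holds C7-C1 with a bond order of 0.36 beside C7-C8 with a bond order of 1.30. The remaining pair stands at C3-C1 with a bond order of 1.21 and C8-C3 with a bond order of 1.46. C7-C1 has covered 61% of the way to its product bond order. As for the position of the saddle point on the path, the blind forecast that the transition state would be central does not hold: this is a late transition state.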